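Step to work through: `COC(=O)[C:5]1(C(=O)OC)[CH2:6][N:8]1c1c(F)c(F)c(F)c(F)c1F>>COC(=O)[C-:5](C(=O)OC)[N+:8](c1c(F)c(F)c(F)c(F)c1F)=[CH2:6]`.

C5-C6 breaks, and N8-C6 rises to a double bond. Those are the two changes to keep in view. On the left, C5, C6 and N8 make a three-membered ring. C5 carries two ester groups, C6 is a methylene, and N8 carries the pentafluorophenyl group. On the right the three-membered ring is gone: C5 and C6 both stay joined to N8, and they have no bond to each other. Formal charges now appear, minus on C5 and plus on N8. Nothing comes in and nothing leaves, so one molecule goes to one molecule with the same atoms.

The step drawn here, read from left to right, is a ring opening of an aziridine to an azomethine ylide.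

What I want to pin down in these notes is what "the barrier" of this one saddle point actually is. How high does the saddle point stand over the closed ring? Does that figure stay put when the same geometries are taken to other levels? And where does the path end, counted from the ring?

Convention for these notes: the level is ωB97M-V/def2-TZVP//B3LYP-D3(BJ)/def2-SVP in the gas phase and the energies are given in electronic energy, unless something else is named; a barrier is counted from the reactant at its lowest located minimum.

In the calculation, opening the ring takes a barrier of 40.7 kcal/mol in electronic energy above the reactant at its lowest located minimum at ωB97M-V/def2-TZVP//B3LYP-D3(BJ)/def2-SVP in the gas phase.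

That is one number for one saddle point. Now keep the three structures fixed and change the level alone. What does the same saddle point give then?

With the saddle point and the minima on both sides kept as optimised at B3LYP-D3(BJ)/def2-SVP, the barrier in electronic energy above the reactant at its lowest located minimum in the gas phase comes to 33.2 kcal/mol at B3LYP-D3(BJ)/def2-SVP, 34.6 kcal/mol at B3LYP-D3(BJ)/6-31G(d), 42.1 kcal/mol at M06-2X/6-31G(d), 37.6 kcal/mol at PBE0-D3(BJ)/def2-TZVP and 40.7 kcal/mol at ωB97M-V/def2-TZVP.

Each of these can also be read as a shift against the level that produced the geometries, and three of those shifts go into my notes.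

The first comparison is this one: going from B3LYP-D3(BJ)/def2-SVP to B3LYP-D3(BJ)/6-31G(d)//B3LYP-D3(BJ)/def2-SVP, in electronic energy in the gas phase, raises the barrier, counted from the reactant at its lowest located minimum, by 1.4 kcal/mol.

For the second, going from B3LYP-D3(BJ)/def2-SVP to M06-2X/6-31G(d)//B3LYP-D3(BJ)/def2-SVP, in electronic energy in the gas phase, raises the barrier, counted from the reactant at its lowest located minimum, by 8.9 kcal/mol.

For the third, going from B3LYP-D3(BJ)/def2-SVP to PBE0-D3(BJ)/def2-TZVP//B3LYP-D3(BJ)/def2-SVP, in electronic energy in the gas phase, raises the barrier, counted from the reactant at its lowest located minimum, by 4.4 kcal/mol.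

Last question: where does the step lead? The far end of the path is the open form, with its charges on C5 and N8.

The open form has a reaction energy of 13.2 kcal/mol in electronic energy between the minima at the two ends of the path at B3LYP-D3(BJ)/def2-SVP in the gas phase.

The same two minima have a reaction energy of 20.8 kcal/mol in electronic energy between the minima at the two ends of the path at ωB97M-V/def2-TZVP//B3LYP-D3(BJ)/def2-SVP in the gas phase.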